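I start with what is drawn. `C=C/C=C/[c:1]1[cH:8][cH:4][cH:2]o1` is a five-membered ring with one oxygen, and C1 carries a butadienyl chain. C2, C4 and C8 carry only hydrogen. In `O=C/[CH:3]=[CH:9]/Cl`, C3 bears the aldehyde group and C9 bears the chlorine.

Now the bonds. C1-C9 forms. C2-C3 forms. C1-C8 drops to a single bond. C4-C2 drops to a single bond. C9-C3 drops to a single bond. C8-C4 rises to a double bond. The reacting atoms make a ring of six at the transition state, which is endo, with the aldehyde group s-cis to the reacting C9-C3 double bond. The product `C=C/C=C/[C@:1]12[CH:8]=[CH:4][C@H:2](O1)[C@@H:3](C=O)[C@@H:9]2Cl` is a bicycle with an oxygen bridge between C1 and C2.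

How high is the climb? The forecaster reasoned that the ring's own stabilisation must be given up, so that the barrier should exceed that of a carbocyclic diene. It thought that the aldehyde group and the butadienyl chain would ease the climb. For the reaction energy, the forecaster argued that two new single bonds replace two pi bonds. It expected the lost ring stabilisation and the bridged frame to consume part of the release.

I need a convention before any number: barriers are counted from the separated molecules; unless something else is named they are given in electronic energy, in the gas phase, at ωB97M-V/def2-TZVP//B3LYP-D3(BJ)/def2-SVP. For this saddle point the calculation gives a barrier of 22.1 kcal/mol in electronic energy above the separated molecules at ωB97M-V/def2-TZVP//B3LYP-D3(BJ)/def2-SVP in the gas phase. As to the height, the blind forecast of 22.0 kcal/mol for the barrier in electronic energy above the separated molecules at ωB97M-V/def2-TZVP//B3LYP-D3(BJ)/def2-SVP in the gas phase came out 0.1 kcal/mol too low, which counts as a hit.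

Next I keep the geometries and change the level. With the saddle point and the minima on both sides kept as optimised at B3LYP-D3(BJ)/def2-SVP, the barrier in electronic energy above the separated molecules in the gas phase comes to 21.0 kcal/mol at B3LYP-D3(BJ)/def2-SVP, 20.1 kcal/mol at B3LYP-D3(BJ)/6-31G(d), 21.5 kcal/mol at ωB97X-D/def2-SVP and 22.1 kcal/mol at ωB97M-V/def2-TZVP. I take the shifts one at a time. Going from B3LYP-D3(BJ)/def2-SVP to B3LYP-D3(BJ)/6-31G(d)//B3LYP-D3(BJ)/def2-SVP, in electronic energy in the gas phase, moves the barrier, counted from the separated molecules, by 0.9 kcal/mol, which counts as about the same. Going from B3LYP-D3(BJ)/def2-SVP to ωB97X-D/def2-SVP//B3LYP-D3(BJ)/def2-SVP, in electronic energy in the gas phase, moves the barrier, counted from the separated molecules, by 0.5 kcal/mol, which counts as about the same.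

The other side of the step remains. The computed result is a reaction energy in electronic energy between the separate, relaxed molecules of the two sides at ωB97M-V/def2-TZVP//B3LYP-D3(BJ)/def2-SVP in the gas phase that comes to -7.6 kcal/mol. The blind forecast of -15.0 kcal/mol for the reaction energy in electronic energy between the separate, relaxed molecules of the two sides at ωB97M-V/def2-TZVP//B3LYP-D3(BJ)/def2-SVP in the gas phase came out 7.4 kcal/mol too low.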